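`N#Cc1cccc([N:6]=[N+:8]=[N-:9])c1.C/[CH:1]=[CH:3]\[N+](=O)[O-]`

Five atoms make up the ring in which the bonds change at the transition state: N6, N8 and N9, the three-nitrogen chain of `N#Cc1cccc([N:6]=[N+:8]=[N-:9])c1`, and C1 and C3, the two doubly bonded carbons of `C/[CH:1]=[CH:3]\[N+](=O)[O-]`. N6 carries the aryl ring with its cyano group, and N9 is the bare end of the chain. C1 carries the methyl group and C3 carries the nitro group.

Which atoms can join? The two ends of the chain can meet the two carbons in two ways. One pairing is drawn as `N#Cc1cccc([N:6]=[N+:8]=[N-:9])c1.C/[CH:1]=[CH:3]\[N+](=O)[O-]>>C[C@H:1]1[N:6](c2cccc(C#N)c2)[N:8]=[N:9][C@H:3]1[N+](=O)[O-]`: N6 bonds to C1 and N9 bonds to C3. This is the path named nitro-bearing carbon at terminal nitrogen. The other pairing is drawn as `N#Cc1cccc([N:6]=[N+:8]=[N-:9])c1.C/[CH:1]=[CH:3]\[N+](=O)[O-]>>C[C@@H:1]1[N:9]=[N:8][N:6](c2cccc(C#N)c2)[C@@H:3]1[N+](=O)[O-]`: N6 bonds to C3 and N9 bonds to C1. This is the path named nitro-bearing carbon at substituted nitrogen. Two bonds form on each path, and the same atoms are involved on both. The paths differ only in the partner that each end of the chain takes. In both drawings, N6-N8 drops to a single bond, and so does the carbon-carbon double bond.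

Bond orders are Wiberg bond orders in the IAO basis, at B3LYP-D3(BJ)/def2-SVP. With that measure in hand, how far has each new bond come at each saddle point?

Take the path with the nitro-bearing carbon at the terminal nitrogen. The optimised saddle point has N6-C1 at 2.11 Å and N9-C3 at 2.12 Å at the transition state of the nitro-bearing carbon at terminal nitrogen path. In terms of bond order, N6-C1 has covered 37% of the way to its product bond order, and N9-C3 has covered 36% of the way to its product bond order.

Now the path with the nitro-bearing carbon at the substituted nitrogen. Its saddle point has N6-C3 at 2.16 Å and N9-C1 at 1.98 Å at the transition state of the nitro-bearing carbon at substituted nitrogen path. Here N6-C3 has covered 31% of the way to its product bond order, and N9-C1 has covered 46% of the way to its product bond order.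

How high is the barrier on each path? The setting, unless another is named: electronic energy, ωB97M-V/def2-TZVP//B3LYP-D3(BJ)/def2-SVP, the gas phase, with a barrier measured from the separated molecules. With that setting, the barrier in electronic energy above the separated molecules at ωB97M-V/def2-TZVP//B3LYP-D3(BJ)/def2-SVP in the gas phase on the nitro-bearing carbon at substituted nitrogen path, 18.6 kcal/mol, and that on the nitro-bearing carbon at terminal nitrogen path, 17.8 kcal/mol, are about the same.

Does the gap between these two barriers single out one path? The calculation puts it this way: the barrier in electronic energy above the separated molecules at ωB97M-V/def2-TZVP//B3LYP-D3(BJ)/def2-SVP in the gas phase of the nitro-bearing carbon at terminal nitrogen path and that of the nitro-bearing carbon at substituted nitrogen path lie 0.8 kcal/mol apart, which counts as about the same. On the choice between the two, the nitro-bearing carbon at terminal nitrogen path and the nitro-bearing carbon at substituted nitrogen path lie too close to name a winner.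

What sets the two transition states apart? Begin with their place along the way from the starting molecules to the ring: the transition state is early in both paths.

How do the two new bonds stand against each other within each ring? On the terminal nitrogen path, N6-C1 and N9-C3 are about equally far along at the transition state of the nitro-bearing carbon at terminal nitrogen path. In distance, N6-C1 at the transition state of the nitro-bearing carbon at terminal nitrogen path, 2.11 Å, and N9-C3, 2.12 Å, are about the same. Turning to the substituted nitrogen path, at the transition state of the nitro-bearing carbon at substituted nitrogen path, N9-C1 is further along than N6-C3. In distance, N6-C3 at the transition state of the nitro-bearing carbon at substituted nitrogen path, 2.16 Å, is longer than N9-C1, 1.98 Å.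

What about the two products? Each is a five-membered ring with three nitrogens in a row. In `C[C@@H:1]1[C@H:3]([N+](=O)[O-])[N:9]=[N:8][N:6]1c1cccc(C#N)c1` the carbon with the nitro group is joined to N9, and in `C[C@@H:1]1[N:9]=[N:8][N:6](c2cccc(C#N)c2)[C@@H:3]1[N+](=O)[O-]` it is joined to N6. For these two rings, the reaction energy in electronic energy between the separate, relaxed molecules of the two sides at ωB97M-V/def2-TZVP//B3LYP-D3(BJ)/def2-SVP in the gas phase on the nitro-bearing carbon at substituted nitrogen path, -33.7 kcal/mol, is lower than that on the nitro-bearing carbon at terminal nitrogen path, -28.6 kcal/mol.

One further pair of barriers remains to be set beside the first: the barrier in electronic energy above the separated molecules at B3LYP-D3(BJ)/def2-SVP in the gas phase on the nitro-bearing carbon at substituted nitrogen path, 12.3 kcal/mol, and that on the nitro-bearing carbon at terminal nitrogen path, 12.5 kcal/mol, are about the same.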